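The bonds to be made and broken carry their atom labels in the reaction `[CH3:7][OH:8].C1CC1[CH:5]=[O:4]>>[CH2:7]=[O:8].C1CC1[CH2:5][OH:4]`. As drawn, from left to right, this step is an uncatalysed transfer of two hydrogens from an alcohol to a carbonyl group. H7-C5 and H8-O4 have to form, while H7-C7 and O8-H8 have to break. The alcohol is methanol: C7 bears three hydrogens, H7 among them, and O8 bears H8. The carbonyl compound is cyclopropanecarbaldehyde, in which C5 bears one hydrogen, is double-bonded to O4 and is attached to a three-membered carbon ring. H7 passes from C7 to C5, and H8 passes from O8 to O4. C7-O8 rises to a double bond, giving formaldehyde. C5-O4 drops to a single bond, giving cyclopropylmethanol, where C5 is a methylene carbon between the ring and the hydroxyl oxygen O4. Nothing was optimised in a solvent model: the gas-phase geometries are kept, and the energy in such a model is computed on them as they are; the zero of every barrier is the separated molecules; barriers are told in electronic energy, at B3LYP-D3(BJ)/def2-SVP. For this step a barrier of 26.7 kcal/mol in a conductor-like polarizable continuum model of acetonitrile stands beside one of 25.5 kcal/mol in the SMD (solvation model based on density) continuum model of acetonitrile: a change of -1.2 kcal/mol. Among the steps counted for the class, 249 in all, this change of model moves the barrier by -0.8 kcal/mol in the median; -1.0 kcal/mol to -0.5 kcal/mol covers eight of ten steps; this step belongs to those counted and lies below that span. As for a further step of this class, take 0.8 kcal/mol off its barrier in the conductor-like model of acetonitrile to estimate the one in the SMD model of acetonitrile; the margin on that is 0.3 kcal/mol (so far does the span reach from its median); the margin takes up the spread of the shift: how near a continuum model comes to a real solvent is another matter. With this step's own numbers the rule reads 26.7 kcal/mol less 0.8 kcal/mol, or 25.9 kcal/mol; computed in the SMD model of acetonitrile, the barrier is 25.5 kcal/mol, a distance of 0.4 kcal/mol, outside the margin; without the 0.8 kcal/mol of the rule the gap is 1.2 kcal/mol. On the same geometries the more reliable ωB97M-V/def2-TZVP puts this step's gas-phase barrier 8.2 kcal/mol higher than B3LYP-D3(BJ)/def2-SVP does.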